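The methyl member: `CC(=O)[C@@]1(C)C[C@H:2]2[CH:3]=[N:5][C@:7]1(C)[N:6]=[N:1]2>>CC(=O)[C@@]1(C)C[CH:2]=[CH:3][N:5]=[C:7]1C.[N:1]#[N:6]`

The methoxycarbonyl member: `COC(=O)[C@:7]12[C@](C)(C(C)=O)C[C@H:2]([CH:3]=[N:5]1)[N:1]=[N:6]2>>COC(=O)[C:7]1=[N:5][CH:3]=[CH:2]C[C@@]1(C)C(C)=O.[N:1]#[N:6]`

The two reactions shown share their class: either one, taken from left to right as drawn, is a retro-Diels-Alder loss of dinitrogen from the bridged adduct of an azine and an alkene or allene.

The single change between the two structures is one group: a methyl group in the methyl member, a methoxycarbonyl group in the methoxycarbonyl member. Left-hand side, both members: one bridged bicyclic molecule. Its bridgeheads are C2 and C7, and three bridges of two atoms each join them: N1-N6, C3-N5, and a two-carbon bridge made of a methylene and a quaternary carbon that carries a methyl and an acetyl group.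

Right-hand side, both members: two separate molecules, dinitrogen and a six-membered ring holding one nitrogen.

Now the bonds, told once for both. C7-N6 and N1-C2 break, and with them the nitrogen bridge is cut from both bridgeheads. N1-N6, drawn double on the left, is the triple bond of dinitrogen on the right. C2-C3 rises to a double bond and C7-N5 rises to a double bond, while C3-N5 drops to a single bond.

The varied group sits directly on one of the atoms whose bonds change. On the left-hand side it is on the bridgehead C7; on the right-hand side it is on C7 again, at the carbon end of the C7-N5 double bond.

Reaction energies are ranked with their signs, the more negative being the lower, and not ranked at 1.0 kcal/mol or less apart; what is compared throughout is the electronic reaction energy at B3LYP-D3(BJ)/def2-SVP; both reaction energies are defined alike: the difference between the separate, relaxed molecules of the two sides, with the left-hand side subtracted; reactants and products keep their gas-phase structures, and the solvent model is applied to these in a single-point calculation.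

The methyl member's reaction energy in the gas phase amounts to -32.3 kcal/mol, the methoxycarbonyl member's to -34.2 kcal/mol; the methoxycarbonyl member's reaction energy is the lower of the two, by 1.9 kcal/mol.

In a conductor-like polarizable continuum model of toluene, -30.8 kcal/mol is computed as the reaction energy of the methyl member, -33.2 kcal/mol as that of the methoxycarbonyl member, so that the methoxycarbonyl member lies 2.4 kcal/mol lower.

The difference, the methoxycarbonyl member's reaction energy less the methyl member's, is what a formal exchange would cost or give: the methoxycarbonyl member's reaction forwards together with the methyl member's backwards.

As the medium changes, the methyl member's reaction energy shifts by +1.5 kcal/mol, the methoxycarbonyl member's by +1.0 kcal/mol; the difference reads -1.9 kcal/mol in the gas phase and -2.4 kcal/mol in the conductor-like model of toluene and so changes by 0.5 kcal/mol.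

From 385 reactions of this class 416 pairs were formed and counted: by size, reaction energies shift by 1.3 kcal/mol in the median and differences change by 0.2 kcal/mol; eight in ten differences change by no more than 0.4 kcal/mol; a lower member can be named in the gas phase in 191 pairs: in the conductor-like model of toluene the same member is lower in 179, the other in none, and the call is too close in 12; the pairs counted for the class include this pair.

Given a further pair from this class, carry the difference in the gas phase over unchanged; eight times out of ten the difference in the conductor-like model of toluene lies within 0.4 kcal/mol of that; the lower member stays the lower in 179 of 191 pairs that can be ranked; for a single reaction energy the median shift is 1.3 kcal/mol: at least twice a difference's 0.2 kcal/mol; the accuracy of the continuum model is not what these counts test.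

This pair's own difference changes by 0.5 kcal/mol between the two settings, outside the rule's 0.4 kcal/mol; in the gas phase as in the conductor-like model of toluene, the lower reaction energy belongs to the methoxycarbonyl member.

How often such an estimate holds was counted on some computed cases of the class; for further cases it may hold less often.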